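`C/[N:8]=[N+:5](\C)[N-:2]C(=O)C(F)(F)F.Cl[C:4]#[CH:7]>>C[N:8]1[N:5](C)[N:2](C(=O)C(F)(F)F)[C:4](Cl)=[CH:7]1`

`C/[N:8]=[N+:5](\C)[N-:2]C.Cl[C:4]#[CH:7]>>C[N:8]1[N:5](C)[N:2](C)[C:4](Cl)=[CH:7]1`

Read from left to right, both reactions drawn here are of one class: each is a 1,3-dipolar cycloaddition of an azimine to an alkyne.

One group separates the two structures: N2 carries a trifluoroacetyl group in the trifluoroacetyl member and a methyl group in the methyl member. Everything else in the drawings is identical. Each nitrogen partner is an azimine, a chain of three nitrogens: N8, N5 and N2. N8 bears a methyl group and is double-bonded to N5; N5 bears a methyl group and a formal positive charge; N2 ends the chain with a formal negative charge. The partner in both members is the alkyne chloroacetylene, with chlorine on C4 and hydrogen on C7, joined by a triple bond. In both members two bonds form: N8-C7 and N2-C4. None of the drawn bonds breaks. N8-N5 drops to a single bond, and C7-C4 is triple in the alkyne and double in the product. The changed group sits directly on N2, an atom that takes on a new bond to C4; in the trifluoroacetyl member it is attached through its carbonyl carbon, with the three fluorines on the carbon beyond it. Each product is a ring of five atoms, N8, N5, N2, C4 and C7, with no formal charges, a methyl group on N8 and on N5, chlorine on C4, hydrogen on C7, and a double bond at C7-C4.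

The kind of energy and the level stay the same throughout: electronic energy, at B3LYP-D3(BJ)/def2-SVP; both members' barriers are counted from the separated molecules; each structure is the one optimised in the gas phase, with the solvent model added by a single-point calculation; gaps of 1.0 kcal/mol or less are left uncalled.

In the gas phase the barrier is 8.3 kcal/mol for the trifluoroacetyl member and 20.3 kcal/mol for the methyl member; the gap is 12.0 kcal/mol, and the lower barrier is the trifluoroacetyl member's.

The barriers in a conductor-like polarizable continuum model of toluene are 10.6 kcal/mol for the trifluoroacetyl member and 19.6 kcal/mol for the methyl member; the trifluoroacetyl member's is the lower by 9.0 kcal/mol.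

The trifluoroacetyl member's barrier moves by +2.3 kcal/mol from the gas phase to the conductor-like model of toluene, the methyl member's by -0.7 kcal/mol; the gap between the two, counted as the methyl member's barrier less the trifluoroacetyl member's, changes from +12.0 kcal/mol to +9.0 kcal/mol, by 3.0 kcal/mol.

Among 532 counted pairs that 359 reactions of the class form, 2.0 kcal/mol is the median size of a barrier's move and 0.6 kcal/mol that of a gap's; eight of ten gaps move by 1.2 kcal/mol or less; of the 355 pairs whose gap is called in the gas phase, the order in the conductor-like model of toluene is the same in 325, the reverse in 2 and too close to call in 28; this pair is among those counted.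

Turning to a further pair of the class, the gap in the gas phase carries over to the conductor-like model of toluene as it is, within 1.2 kcal/mol in eight cases of ten; a barrier by itself moves by 2.0 kcal/mol in the median, at least twice as far as a gap (0.6 kcal/mol); the 1.2 kcal/mol comes from the spread of the gaps' moves and says nothing of the error of the continuum model.

With 3.0 kcal/mol, the move of this pair's gap lies beyond the allowance of 1.2 kcal/mol; the order of the two holds, with the trifluoroacetyl member the lower in the gas phase as in the conductor-like model of toluene.

How often such an estimate holds was counted on some computed cases of the class; for further cases it may hold less often.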